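`C[O:6][C:9](=O)[O:3][C:8]#N`

Three bonds carry this step: O6-C8 forms, while O3-C8 breaks and C9-O6 breaks. In the reactant `C[O:6][C:9](=O)[O:3][C:8]#N` the carbonyl carbon C9 stands between two oxygen atoms. O6 bears the methyl group, and O3 bears the cyano carbon C8. The products are `C[O:6][C:8]#N` and `O=[C:9]=[O:3]`. Read from the drawn structures, the cyano group passes from O3 to O6, and C9 leaves with O3 and its carbonyl oxygen as the second product; C9-O3, single in the reactant, rises to a double bond. The whole labelled change is `C[O:6][C:9](=O)[O:3][C:8]#N>>C[O:6][C:8]#N.O=[C:9]=[O:3]`.

At the saddle point the reacting atoms form a ring of four atoms, made up of O6, C9, O3 and C8. The saddle point and the minima on both sides of it were optimised at one level only, and every other level enters as a single point on those same structures.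

Two things are open. How high is the barrier of this step at the level of the geometries? And what do the two other levels give for the same saddle point and the same minima?

A convention comes ahead of any energy: the level is B3LYP-D3(BJ)/def2-SVP in the gas phase and the energies are given in electronic energy, unless something else is named; a barrier is counted from the minimum at the reactant end of the path.

For the barriers, the barrier in electronic energy above the minimum at the reactant end of the path in the gas phase, always with the saddle point and the minima on both sides as optimised at B3LYP-D3(BJ)/def2-SVP, comes to 56.6 kcal/mol at B3LYP-D3(BJ)/def2-SVP, 59.6 kcal/mol at M06-2X/def2-TZVP and 56.6 kcal/mol at ωB97M-V/def2-TZVP.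

The reaction energies form a separate matter, taken in the same order of levels. At the level of the geometries the calculation yields a -12.4 kcal/mol reaction energy in electronic energy between the minima at the two ends of the path at B3LYP-D3(BJ)/def2-SVP in the gas phase. The next level has a -11.7 kcal/mol reaction energy in electronic energy between the minima at the two ends of the path at M06-2X/def2-TZVP//B3LYP-D3(BJ)/def2-SVP in the gas phase. The third entry is a -13.3 kcal/mol reaction energy in electronic energy between the minima at the two ends of the path at ωB97M-V/def2-TZVP//B3LYP-D3(BJ)/def2-SVP in the gas phase.

What remains is the distance of each single-point barrier from that of the geometries' own level. These shifts concern this one saddle point and these three levels, and they carry no verdict on which of the levels is right. For the first of the two, set against B3LYP-D3(BJ)/def2-SVP, M06-2X/def2-TZVP//B3LYP-D3(BJ)/def2-SVP raises the barrier, counted from the minimum at the reactant end of the path, by 2.9 kcal/mol, both in electronic energy in the gas phase. For the second, set against B3LYP-D3(BJ)/def2-SVP, ωB97M-V/def2-TZVP//B3LYP-D3(BJ)/def2-SVP moves the barrier, counted from the minimum at the reactant end of the path, by 0.1 kcal/mol, which counts as about the same, both in electronic energy in the gas phase.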